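Notes to self on this step, starting at the reacting atoms. On the left stands `O=C(C(F)(F)F)[C:3]#[N+:6][S-:4]`: C3 carries a carbonyl group whose other substituent is a trifluoromethyl group, C3 is triply bonded to N6, and the chain ends at S4. N6 bears a formal positive charge and S4 a formal negative one. The partner is the cyclic ketone `C1C[C:2](=[O:9])CCO1`. Its ring has six members, five carbons and one oxygen, and two methylene groups separate the ring oxygen from the carbonyl carbon on each side. C2 is that carbonyl carbon and O9 its carbonyl oxygen. The right side is one molecule, `O=C(C(F)(F)F)[C:3]1=[N:6][S:4][O:9][C:2]12CCOCC2`.

The step drawn here, read from left to right, is a 1,3-dipolar cycloaddition of a nitrile sulfide to a carbonyl group. This way round is one of two ways in which these two partners could add; calculation alone does not settle which way such partners take in an experiment.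

Two bonds form: C3-C2 joins the carbon end of the left partner to the carbonyl carbon, and S4-O9 joins its sulfur end to the carbonyl oxygen. No bond breaks outright on the drawing. C3-N6 is triple on the left and double on the right, and C2-O9 drops to a single bond. N6 and S4 carry no formal charge in the product. The new ring has five members: two carbons, one nitrogen, one sulfur and one oxygen. It shares one carbon with the six-membered ring of the old ketone, a spiro junction. C2 is the shared carbon, bonded to its two ring methylene groups, to O9 and to C3. C3 has three neighbours on the right side: N6, C2 and the carbon of the trifluoromethyl-bearing carbonyl group. S4 links N6 to O9.

Reaction energies are differences between the separate, relaxed molecules of the two sides; the comparison is of electronic energies in the gas phase; only the level of the energy changes: the geometries are those of B3LYP-D3(BJ)/def2-SVP. For this step the calculation gives a reaction energy of -21.0 kcal/mol at B3LYP-D3(BJ)/def2-SVP and of -21.3 kcal/mol at B3LYP-D3(BJ)/def2-TZVP; the shift is -0.3 kcal/mol. Within the class, over 63 counted steps, the median shift is +2.9 kcal/mol and eight of ten fall between +2.2 kcal/mol and +3.5 kcal/mol; this step, not one of those counted, lies under that span. For a further step in this class, add 2.9 kcal/mol to the value at B3LYP-D3(BJ)/def2-SVP, and the result estimates its reaction energy at B3LYP-D3(BJ)/def2-TZVP, usually to within 0.7 kcal/mol, as far as that span reaches from the median; it is the shift's spread that the margin measures: how near either level comes to the true value is another matter. Worked on this step, -21.0 kcal/mol plus 2.9 kcal/mol makes -18.1 kcal/mol, where B3LYP-D3(BJ)/def2-TZVP gives -21.3 kcal/mol, a gap of 3.2 kcal/mol, outside the margin.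

How often such an estimate holds was counted on some computed cases of the class; for further cases it may hold less often.

B3LYP-D3(BJ)/def2-TZVP puts this step's reaction energy too high: on the same geometries ωB97M-V/def2-TZVP gives -33.8 kcal/mol.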